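I start from the drawing: `C[S@@:5](=[O:7])[CH2:1]/[CH:8]=[CH:2]/c1ccccc1>>C[S:5][O:7][C@@H:2](c1ccccc1)[CH:8]=[CH2:1]`. S5 bears a methyl group and O7. C1 is a methylene end bound to S5. C8 stands between C1 and C2. C2 carries the phenyl ring and is double-bonded to C8.

The step drawn here, read from left to right, is a [2,3]-sigmatropic rearrangement of an allylic sulfoxide or selenoxide (the Mislow-Evans type).

Now the bonds, one by one. C2-O7 forms. C1-S5 breaks. C2-C8 drops to a single bond. C8-C1 rises to a double bond. S5-O7 drops to a single bond. At the transition state the reacting atoms form a ring of five atoms.

Next I set down the forecast. The forecaster reasoned that the phenyl ring enjoyed conjugation with the double bond in the reactant. It reasoned that this conjugation was gone in the product. The forecaster judged the product with its weak sulfur-oxygen single bond to be the less stable isomer. Those two effects should put the product uphill of the reactant. The forecaster reasoned that the barrier came from a partial loss of bonding at the transition state. It expected that transition state to stand above the product.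

Now I need a height for the barrier. Unless something else is named, barriers are counted from the reactant at its lowest located minimum and given in electronic energy, in the gas phase, at ωB97M-V/def2-TZVP//B3LYP-D3(BJ)/def2-SVP. The calculation gives a 26.0 kcal/mol barrier above the reactant at its lowest located minimum, in electronic energy at ωB97M-V/def2-TZVP//B3LYP-D3(BJ)/def2-SVP in the gas phase. On that climb: the blind forecast of 24.0 kcal/mol for the barrier in electronic energy above the reactant at its lowest located minimum at ωB97M-V/def2-TZVP//B3LYP-D3(BJ)/def2-SVP in the gas phase was 2.0 kcal/mol too low, which counts as a hit.

I go on through the kinds of energy. Next comes a 25.1 kcal/mol barrier above the reactant at its lowest located minimum, in electronic energy with zero-point energy at ωB97M-V/def2-TZVP//B3LYP-D3(BJ)/def2-SVP in the gas phase. For enthalpy I have a 24.8 kcal/mol barrier above the reactant at its lowest located minimum, in enthalpy at ωB97M-V/def2-TZVP//B3LYP-D3(BJ)/def2-SVP in the gas phase. For free energy I have a 25.8 kcal/mol barrier above the reactant at its lowest located minimum, in free energy (harmonic, 1 atm) at ωB97M-V/def2-TZVP//B3LYP-D3(BJ)/def2-SVP in the gas phase. Treating the low modes gives a 25.5 kcal/mol barrier above the reactant at its lowest located minimum, in free energy (low modes after Grimme, 1 atm) at ωB97M-V/def2-TZVP//B3LYP-D3(BJ)/def2-SVP in the gas phase.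

A standard state for the free energy of dissolved molecules is the fixed reference concentration at which each species is counted. Changing it gives a 25.8 kcal/mol barrier above the reactant at its lowest located minimum, in free energy (harmonic, 1 M) at ωB97M-V/def2-TZVP//B3LYP-D3(BJ)/def2-SVP in the gas phase. With the low modes treated too, I get a 25.5 kcal/mol barrier above the reactant at its lowest located minimum, in free energy (low modes after Grimme, 1 M) at ωB97M-V/def2-TZVP//B3LYP-D3(BJ)/def2-SVP in the gas phase.

Now I keep the geometries and change the method. Level after level on the same structures (the saddle point and the minima on both sides, from B3LYP-D3(BJ)/def2-SVP), the barrier in electronic energy above the reactant at its lowest located minimum in the gas phase reads 12.4 kcal/mol at B3LYP-D3(BJ)/def2-SVP, 19.3 kcal/mol at B3LYP-D3(BJ)/def2-TZVP, 20.1 kcal/mol at M06-2X/6-311+G(d,p) and 26.0 kcal/mol at ωB97M-V/def2-TZVP. From B3LYP-D3(BJ)/def2-SVP to B3LYP-D3(BJ)/def2-TZVP//B3LYP-D3(BJ)/def2-SVP the barrier, counted from the reactant at its lowest located minimum, rises by 6.9 kcal/mol; both barriers are in electronic energy in the gas phase. From B3LYP-D3(BJ)/def2-SVP to M06-2X/6-311+G(d,p)//B3LYP-D3(BJ)/def2-SVP the barrier, counted from the reactant at its lowest located minimum, rises by 7.7 kcal/mol; both barriers are in electronic energy in the gas phase.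

Solvent comes last. Going from the gas phase to a conductor-like polarizable continuum model of acetonitrile at B3LYP-D3(BJ)/def2-SVP, in electronic energy, raises the barrier, counted from the reactant at its lowest located minimum, by 2.9 kcal/mol. Going from the gas phase to the SMD (solvation model based on density) continuum model of acetonitrile at B3LYP-D3(BJ)/def2-SVP, in electronic energy, raises the barrier, counted from the reactant at its lowest located minimum, by 2.4 kcal/mol. Going from the gas phase to a conductor-like polarizable continuum model of toluene at B3LYP-D3(BJ)/def2-SVP, in electronic energy, raises the barrier, counted from the reactant at its lowest located minimum, by 1.6 kcal/mol. Going from the gas phase to the SMD (solvation model based on density) continuum model of toluene at B3LYP-D3(BJ)/def2-SVP, in electronic energy, raises the barrier, counted from the reactant at its lowest located minimum, by 1.5 kcal/mol.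

Where does the step lead? The step has a reaction energy that comes to 2.5 kcal/mol between the reactant and the product, each at its lowest located minimum, in electronic energy at ωB97M-V/def2-TZVP//B3LYP-D3(BJ)/def2-SVP in the gas phase. The blind forecast of 9.0 kcal/mol for the reaction energy in electronic energy between the reactant and the product, each at its lowest located minimum at ωB97M-V/def2-TZVP//B3LYP-D3(BJ)/def2-SVP in the gas phase was 6.5 kcal/mol too high. The path has a reaction energy that comes to 3.2 kcal/mol between the minima at the two ends of the path, in electronic energy at ωB97M-V/def2-TZVP//B3LYP-D3(BJ)/def2-SVP in the gas phase. I close with a reaction energy that comes to -5.1 kcal/mol between the minima at the two ends of the path, in electronic energy at B3LYP-D3(BJ)/def2-SVP in the gas phase.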